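`C[C:7](=[C:2](N)N)/[C:5](O)=[CH:3]\C`

Two amino groups sit on C2, and a methyl group and a hydrogen sit on C3; these two carbons are the ends of the four-carbon chain in `C[C:7](=[C:2](N)N)/[C:5](O)=[CH:3]\C>>C[C:7]1=[C:5](O)[CH:3](C)[C:2]1(N)N`. The inner carbons of that chain carry a methyl group on C7, the neighbour of C2, and a hydroxyl group on C5, the neighbour of C3. The open chain as drawn holds two double bonds, one between C2 and C7 and one between C5 and C3. The two ends of the chain then join, so the drawn product has a four-membered ring made of C2, C7, C5 and C3. In the same step, C2-C3 forms, C5-C3 drops to a single bond, C5-C7 rises to a double bond and C2-C7 drops to a single bond. At the saddle point the reacting atoms form a ring of four atoms.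

The saddle point and the minima on both sides were optimised at B3LYP-D3(BJ)/def2-SVP in the gas phase. On those structures, single points were then taken at B3LYP/def2-SVP and M06-2X/def2-TZVP. How high is the barrier to this ring closure at each of the three levels? How far apart do the numbers for this one saddle point lie? What reaction energy does each level assign to the step from open chain to ring?

For the numbers that come next, energies are given in electronic energy at B3LYP-D3(BJ)/def2-SVP in the gas phase, unless something else is named, and a barrier is counted from the minimum at the reactant end of the path.

The shifts come ahead of the barriers themselves. What does the dispersion term do to the barrier? At B3LYP-D3(BJ)/def2-SVP, in electronic energy, the D3(BJ) dispersion term moves the barrier, counted from the minimum at the reactant end of the path, by 0.2 kcal/mol, which counts as about the same. And what does the remaining single point on the same structures do to it? Set against B3LYP-D3(BJ)/def2-SVP, M06-2X/def2-TZVP//B3LYP-D3(BJ)/def2-SVP raises the barrier, counted from the minimum at the reactant end of the path, by 3.6 kcal/mol, both in electronic energy in the gas phase.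

The barriers themselves now stand in the same sequence of levels, opening with the level of the geometries. For this ring closure, the barrier in electronic energy above the minimum at the reactant end of the path in the gas phase, always with the saddle point and the minima on both sides as optimised at B3LYP-D3(BJ)/def2-SVP, comes to 40.8 kcal/mol at B3LYP-D3(BJ)/def2-SVP, 41.0 kcal/mol at B3LYP/def2-SVP and 44.4 kcal/mol at M06-2X/def2-TZVP.

The two ends of the path can also be set against each other, the open chain `C/C=C(/O)C(C)=C(N)N` and the ring `CC1=C(O)C(C)C1(N)N`. The level of the geometries opens the sequence again. For this pair of minima the calculation gives a reaction energy in electronic energy between the minima at the two ends of the path at B3LYP-D3(BJ)/def2-SVP in the gas phase that comes to 15.3 kcal/mol. Next comes a reaction energy in electronic energy between the minima at the two ends of the path at B3LYP/def2-SVP//B3LYP-D3(BJ)/def2-SVP in the gas phase that comes to 14.7 kcal/mol. The third entry is a reaction energy in electronic energy between the minima at the two ends of the path at M06-2X/def2-TZVP//B3LYP-D3(BJ)/def2-SVP in the gas phase that comes to 12.9 kcal/mol.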